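How high is the barrier of this step, and what do I allow for on the next one of its kind?

Start with the groups on the reacting atoms, as the reaction draws them: `O=c1o[cH:8][cH:6][cH:7][cH:9]1.O=[N+]([O-])/[CH:3]=[CH:5]/C(F)(F)F>>O=C1O[C@H:8]2[CH:6]=[CH:7][C@@H:9]1[C@@H:5](C(F)(F)F)[C@@H:3]2[N+](=O)[O-]`. The step drawn here, read from left to right, is a Diels-Alder reaction of a 2-pyrone with an alkene.

The pyrone is a ring of carbon atoms closed by an oxygen, with a carbonyl group on the carbon next to that ring oxygen. Its diene runs from C8 through C6 and C7 to C9, and its two reacting atoms are the ends, C8 and C9. C8 is bonded directly to the ring oxygen, C9 directly to the carbonyl carbon, and each carries one hydrogen. The alkene has two reacting atoms, C3 and C5, again with one hydrogen on each. C3 bears the nitro group, C5 bears the trifluoromethyl group, and the two groups stand trans across the double bond as drawn.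

Two bonds form. C9-C5 joins the carbonyl end of the diene to the carbon with the trifluoromethyl group, and C8-C3 joins the oxygen end to the carbon with the nitro group. C6-C8 drops to a single bond, C9-C7 drops to a single bond, and C7-C6 rises to a double bond. C5-C3 drops to a single bond. New in the product is a ring of six carbons, bridged across C8 and C9 by the ring oxygen and the carbonyl carbon of the old ring. Each of C3, C5, C8 and C9 is now a stereocentre with four single bonds, one of them to hydrogen.

The geometries come from B3LYP-D3(BJ)/def2-SVP; the barriers, electronic energies in the gas phase, count from the separated molecules. 21.2 kcal/mol at B3LYP/def2-SVP, 9.4 kcal/mol at B3LYP-D3(BJ)/def2-SVP: this step's barrier moves by -11.8 kcal/mol between the two. Over 180 steps of the class, computed alike, that change has a median of -12.4 kcal/mol; its middle eight tenths run from -13.5 kcal/mol to -11.0 kcal/mol: this step lies inside that span. The barrier at B3LYP-D3(BJ)/def2-SVP of a next step computed alike is estimated by its barrier at B3LYP/def2-SVP with the class's median added, give or take 1.4 kcal/mol: it held in eight of ten or more of these steps. This step's own barriers, 21.2 kcal/mol at B3LYP/def2-SVP and 9.4 kcal/mol at B3LYP-D3(BJ)/def2-SVP, differ by 11.8 kcal/mol; with the median added the sum reads 8.8 kcal/mol and misses by 0.6 kcal/mol: within the allowance. This step does not belong to the 180 steps counted.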